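I start from the drawing: `CCC(=O)[N-:9][N+:7](C)=[CH2:6].CO[C:3]#[CH:1]>>CCC(=O)[N:9]1[N:7](C)[CH2:6][C:3](OC)=[CH:1]1`.

I take the left partner. N9 carries the formal negative charge and a propanoyl group, joined through its carbonyl carbon. N7 is the neighbour of N9. N7 carries a methyl group and the formal positive charge. C6 is a methylene end, double-bonded to N7. So N9, N7 and C6 form a chain of three atoms, with the two formal charges on its nitrogens.

Now the right partner. C3 and C1 are the two alkyne carbons. C3 carries a methoxy group. C1 carries one hydrogen, at the open end of the triple bond.

The step drawn here, read from left to right, is a 1,3-dipolar cycloaddition of an azomethine imine to an alkyne.

I count the changes in the drawing. Two bonds form: C6-C3 and N9-C1. So the methylene end gets bonded to the carbon with the methoxy group. The nitrogen with the propanoyl group gets bonded to the carbon with the hydrogen. C6-N7 drops to a single bond. C3-C1 is triple on the left and double on the right.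

I check what stays. N7 and N9 remain bonded to each other. The propanoyl group stays on N9. The methyl group stays on N7. The methoxy group stays on C3. C1 keeps its hydrogen.

The ring in the drawn product has five atoms. That product carries no formal charges.

I need numbers for this path now, and I settle the terms for them. Unless something else is named, barriers are counted from the complex of the two partners and given in electronic energy, in the gas phase, at B3LYP-D3(BJ)/def2-SVP. Bond orders are Wiberg bond orders in the IAO basis. The path has a single stage.

How high is the barrier? The calculation gives a barrier that comes to 10.9 kcal/mol above the complex of the two partners, in electronic energy at B3LYP-D3(BJ)/def2-SVP in the gas phase. Beside it stands a barrier that comes to 14.5 kcal/mol above the complex of the two partners, in electronic energy at ωB97M-V/def2-TZVP//B3LYP-D3(BJ)/def2-SVP in the gas phase.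

Where does the transition state lie? The transition state lies at 28% of the stretch of the path in which the bonds change.

How far have the two forming bonds come at that point? Early or late is judged here by the bond orders: on average the two forming bonds have come 23% of their way at the transition state (early under 40%, late over 60%), which makes it early; the place on the way, in per cent of the stretch, is a second measure.

I turn to C6-C3 and N9-C1. At 51% of the stretch of the path in which the bonds change, the electronic energy at B3LYP-D3(BJ)/def2-SVP in the gas phase is 0.6 kcal/mol above the complex of the two partners, with C6-C3 at 1.82 Å (bond order 0.70), N9-C1 at 2.22 Å (0.49).

I stay with C6 and N9. At 98% of that stretch the energy is -43.6 kcal/mol, with C6-C3 at 1.52 Å (bond order 0.97), N9-C1 at 1.57 Å (0.96). The path goes on beyond the point at 98% of that stretch: the energy there is still 22.2 kcal/mol above the minimum at the product end of the path. The calculation finds a reaction energy of -65.8 kcal/mol between the minima at the two ends of the path, in electronic energy at B3LYP-D3(BJ)/def2-SVP in the gas phase.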